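Which bonds have to be made and broken in `C[C:9](Cl)=[C:3]=O.CC(C)[C:1](C)=[C:7]=O>>CC(C)[C@@:1]1(C)[C:3](=O)[C@:9](C)(Cl)[C:7]1=O`?

As drawn, from left to right, this step is a [2+2] cycloaddition of two ketenes to a cyclobutane-1,3-dione.

C9-C7 and C3-C1 are the two bonds to be made; each joins the substituted end of one ketene to the central carbon of the other. No bond is lost outright: C9-C3 drops to a single bond, and C1-C7 drops to a single bond. On the left stand two molecules. The first, `C[C:9](Cl)=[C:3]=O`, is a ketene with C9 doubly bonded to C3. The second, `CC(C)[C:1](C)=[C:7]=O`, is a ketene with C1 doubly bonded to C7. C3 and C7 are the central carbons of the two ketenes, each with a double bond to oxygen and a double bond to carbon. A methyl group and a chlorine atom sit at C9, and a methyl group and an isopropyl group sit at C1. On the right stands one molecule, `CC(C)[C@@:1]1(C)[C:3](=O)[C@:9](C)(Cl)[C:7]1=O`. It contains one four-membered ring of carbon atoms. Read around that ring, the atoms are C1, C3, C9 and C7, with the carbonyl carbons C3 and C7 opposite each other. C1 and C9 are stereocentres, and the drawing gives the configuration at each.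

Each reaction energy is the difference between the separate, relaxed molecules of the two sides: what the product side has, less what the reactant side has; the geometries, the harmonic frequencies and the energies all come from one level, B3LYP-D3(BJ)/def2-SVP in the gas phase; the class is one in which two molecules become one. This step's reaction energy: -37.2 kcal/mol in electronic energy, -34.0 kcal/mol with zero-point energy; the correction is +3.2 kcal/mol. The correction is a change in zero-point energy, the energy that every vibration keeps even at absolute zero: two molecules end as one, so free motion has turned into further vibrations, and the product side holds more zero-point energy. Across all classes, over 22,029 computed steps in which two molecules become one (none larger than 28 non-hydrogen atoms), the median correction is +4.5 kcal/mol, four in five from +3.4 kcal/mol to +5.6 kcal/mol; without a class to go by, the estimate is the electronic reaction energy plus 4.5 kcal/mol, give or take 1.1 kcal/mol. That margin comes from the classes counted, most of them cycloadditions, and holds less often outside them. Among 52 counted steps of this class the median correction is +3.4 kcal/mol; +3.2 kcal/mol to +3.7 kcal/mol holds four in five; the step told here stands at the lower end of that range. To estimate the reaction energy with zero-point energy of a further step of this class, add 3.4 kcal/mol to its electronic reaction energy and allow 0.3 kcal/mol, as far as that range reaches from the median; what the margin covers is the correction's spread, not the error of a reaction energy. For this step the coarser estimate is -32.7 kcal/mol, the computed value -34.0 kcal/mol: 1.3 kcal/mol away, outside the coarser rule's margin of 1.1 kcal/mol. Worked with the class's median, -37.2 kcal/mol plus 3.4 kcal/mol comes to -33.8 kcal/mol, 0.2 kcal/mol from the computed -34.0 kcal/mol, inside the class's margin of 0.3 kcal/mol; on this step the class's rule is the closer of the two.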